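Start with what the forecaster could see, and what it could not. It had the structures, the bonds that change, the level and the medium. It had none of the numbers of the calculation. You are in the same seat, so look at the step as it was handed over: `[H]/N=[C:5]1/C(C)[C:2](N)([CH2:6]C)[NH:3]1>>[H]/N=[C:5](/C(C)/[C:2](N)=[N:3]/[H])[CH2:6]C`.

What do you see? The reactant holds a four-membered ring of C5, the methyl-bearing carbon, C2 and N3. C5 carries an imino group outside the ring, and C2 carries an amino group and an ethyl group, attached through C6. Which bonds change? C6-C5 forms. C6-C2 breaks, C5-N3 breaks, and C2-N3 rises to a double bond. The product is an open chain in which C5 bears its imino group and the ethyl group, and C2 keeps its amino group.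

What would you forecast from this alone? The forecaster pictured the ethyl group shifting from C2 to C5 as the ring fell apart. It reasoned that this shift would be geometrically awkward. The forecaster argued that C6 would have to bridge two carbons separated by the methyl-bearing carbon. It reasoned that an alkyl group would bring no lone pair or pi electrons to ease the shift. The barrier should therefore be high. The forecaster expected C5-N3 to have stretched well toward breaking at the transition state. It expected C6-C2 to be stretched as well, with C6 partly attached to C5. The forecaster reasoned that the large driving force would argue against a late transition state. It judged that the amount of bond breaking should put the transition state near the middle.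

Now to the calculation. What follows is electronic energy at M06-2X/def2-TZVP on geometries from B3LYP-D3(BJ)/def2-SVP in the gas phase wherever nothing else is named, with each barrier counted from the minimum at the reactant end of the path. How high is the climb? The calculation gives a 92.9 kcal/mol barrier in electronic energy above the minimum at the reactant end of the path at M06-2X/def2-TZVP//B3LYP-D3(BJ)/def2-SVP in the gas phase. The blind forecast of 52.0 kcal/mol for the barrier in electronic energy above the minimum at the reactant end of the path at M06-2X/def2-TZVP//B3LYP-D3(BJ)/def2-SVP in the gas phase lies 40.9 kcal/mol under the calculated value. The step as a whole comes to a -9.9 kcal/mol reaction energy in electronic energy between the minima at the two ends of the path at M06-2X/def2-TZVP//B3LYP-D3(BJ)/def2-SVP in the gas phase.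

Turn to the geometry. Where has the bond to the ethyl carbon gone? The path opens with C6-C2 measuring 1.54 Å at the reactant end of the path and arrives at C6-C2 measuring 2.50 Å at the transition state. The forecast of 2.05 Å for C6-C2 is 0.45 Å shorter than the calculated value. And the ring bond? Here you begin from C5-N3 measuring 1.39 Å at the reactant end of the path and reach C5-N3 measuring 1.55 Å at the transition state. The forecast of 2.25 Å for C5-N3 is 0.70 Å longer than the calculated value. The new bond appears as C6-C5 measuring 2.17 Å, and then as C6-C5 measuring 1.52 Å at the product end of the path. Put the two contacts of C6 side by side. C6-C2 at the transition state, 2.50 Å, is longer than C6-C5, 2.17 Å.

What motion carries the molecule across? The optimised structure has a single imaginary frequency of 605i cm-1. C6-C5 makes up 68% of the stretching of the three forming and breaking bonds in the imaginary mode, while C6-C2 makes up 23% of the stretching of the three forming and breaking bonds in the imaginary mode. C5-N3 makes up 9% of the stretching of the three forming and breaking bonds in the imaginary mode.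

How far has each bond travelled by this point? By bond order is meant the Wiberg bond order in the IAO basis, by charge the IAO charge, at B3LYP-D3(BJ)/def2-SVP. C6-C5 has made 36% of its change in bond order at the transition state. On the breaking side, C6-C2 has made 84% of its change in bond order, and C5-N3 has made 28% of its change in bond order. In plain figures, the bond order of C6-C2 at the transition state, 0.16, is smaller than that of C5-N3, 0.81. Across the ring, the calculation records a bond order of 1.25 for C2-N3 at the transition state. The three forming and breaking bonds have made 49% of their change in bond order on average.

Where on the path does the saddle point stand, then? The blind forecast that the transition state would be central holds: the saddle point is central.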